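The case under discussion is the step `CC(=O)O/[CH:8]=[CH:6]\[CH:9]=[CH2:3].c1coc([CH:7]=[O:5])n1>>CC(=O)O[C@@H:8]1[CH:6]=[CH:9][CH2:3][C@@H:7](c2ncco2)[O:5]1`.

The forecaster's first thought was that the ester oxygen on C8 should make the diene electron-rich. That oxygen should push electron density toward C3 at the far end, and that push should make C3 the most nucleophilic carbon. The forecaster reasoned that C7 would be the electrophilic end of the carbonyl, and it reasoned that the oxazole ring would make C7 more so. From these two ends one would expect C3-C7 to be substantially formed at the transition state. The forecaster expected C8-O5 to stay long at that point because the oxygen end would be the less advanced partner. It reasoned that C8 would already be partly stabilised, and that this would keep C8-O5 long as well. With a neutral aldehyde and no acid present, the barrier should be clearly above that of an all-carbon addition to a good activated dienophile. The forecaster judged that the transition state would be early overall because ring closure at oxygen would still lie ahead.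

The step drawn here, read from left to right, is a hetero-Diels-Alder reaction of a diene with a heterodienophile. Partner A is `[CH2:3]=[CH:9]/[CH:6]=[CH:8]\OC(C)=O`, which bears C3, C6, C8 and C9, and partner B is `[O:5]=[CH:7]c1ncco1`, which bears O5 and C7. As drawn, C8 carries the ester oxygen and C3 is the methylene end of the diene. C7 is the aldehyde carbon, joined to the oxazole ring, and O5 is its oxygen. Two bonds form, C3-C7 and C8-O5, and a six-membered ring closes through O5, C7, C3, C9, C6 and C8. C9-C6 rises to a double bond, while C3-C9 and C6-C8 each drop to a single bond. C7-O5 drops to a single bond as well. The transition state considered here is the endo one, and its reacting atoms form a ring of six atoms.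

The path has a single stage, and its saddle point shows a single imaginary frequency of 537i cm-1. The carbon-carbon contact is the natural place to begin. The optimised structure has C3-C7 at 2.08 Å at the transition state, and the path ends with C3-C7 at 1.53 Å at the product end of the path. The blind forecast of 2.10 Å for C3-C7 at the transition state is 0.02 Å longer than the calculated value and counts as a hit. The carbon-oxygen contact comes next. In the same structure the calculation places C8-O5 at 1.97 Å, and the path ends with C8-O5 at 1.41 Å at the product end of the path. The blind forecast of 2.50 Å for C8-O5 at the transition state is 0.53 Å longer than the calculated value.

How high is the climb to this structure, and what lies at the far end of the step? What follows is electronic energy at PBE0-D3(BJ)/def2-SVP on geometries from B3LYP-D3(BJ)/def2-SVP in the gas phase, with each barrier counted from the separated molecules, wherever nothing else is named. Across the whole step the calculation records a -38.1 kcal/mol reaction energy in electronic energy between the separate, relaxed molecules of the two sides at PBE0-D3(BJ)/def2-SVP//B3LYP-D3(BJ)/def2-SVP in the gas phase. For the climb to the saddle point there is a barrier that comes to 16.2 kcal/mol in electronic energy above the separated molecules at PBE0-D3(BJ)/def2-SVP//B3LYP-D3(BJ)/def2-SVP in the gas phase. The blind forecast of 27.0 kcal/mol for the barrier in electronic energy above the separated molecules at PBE0-D3(BJ)/def2-SVP//B3LYP-D3(BJ)/def2-SVP in the gas phase lies 10.8 kcal/mol over the calculated value.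

The orbitals of the two partners come next. The frontier levels place the HOMO of partner A at -6.2 eV at B3LYP-D3(BJ)/def2-SVP opposite the LUMO of partner B at -2.3 eV at B3LYP-D3(BJ)/def2-SVP. The gap from the HOMO of partner B to the LUMO of partner A at B3LYP-D3(BJ)/def2-SVP, 6.3 eV, is larger than the gap from the HOMO of partner A to the LUMO of partner B at B3LYP-D3(BJ)/def2-SVP, 3.9 eV.

What remains is the electronic state of the saddle point and its position along the path. Charges are IAO charges and bond orders are Wiberg bond orders in the IAO basis, at B3LYP-D3(BJ)/def2-SVP. Partner A has given up 0.27 e of charge at the transition state, and partner B has taken up 0.27 e of charge at the transition state. For the two new bonds the structure carries C3-C7 with a bond order of 0.45 at the transition state and C8-O5 with a bond order of 0.37. Within the old diene chain stand C9-C6 with a bond order of 1.47, C3-C9 with a bond order of 1.38 and C6-C8 with a bond order of 1.35. The carbonyl of partner B appears as C7-O5 with a bond order of 1.40. C3-C7 has covered 45% of the way to its product bond order, and C8-O5 has covered 38% of the way to its product bond order. On average the two forming bonds stand at 42% of their change in bond order, with a synchronicity of 0.92 at the transition state. The blind forecast that the transition state would be early does not hold: the transition state is central.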